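`C[Si](C)(C)[CH:1]=[N+:9]=[N-:3].C/[CH:5]=[CH:6]/C=O`

A trimethylsilyl group and one hydrogen sit on C1, the diazo carbon, while a methyl group sits on C5 and an aldehyde group on C6 of the alkene: `C[Si](C)(C)[CH:1]=[N+:9]=[N-:3].C/[CH:5]=[CH:6]/C=O>>C[Si](C)(C)[C@@H:1]1[N:9]=[N:3][C@@H:6](C=O)[C@@H:5]1C`. As drawn, from left to right, this step is a 1,3-dipolar cycloaddition of a diazo compound to an alkene. On the left, C1 is bonded to N9, and N3 is the end atom of the nitrogen chain; N9 has the formal plus charge and N3 the formal minus charge. The alkene partner is drawn trans. The right side is one molecule, `C[C@H:5]1[C@H:6](C=O)[N:3]=[N:9][C@H:1]1[Si](C)(C)C`, with no formal charges and a ring of five atoms: C1, N9, N3, C6 and C5. Two bonds are new on this side. C1-C5 joins the carbon bearing the silyl group to the carbon bearing the methyl group, and N3-C6 joins the end nitrogen to the carbon bearing the aldehyde group. No connection between two atoms is gone. C1-N9 drops to a single bond, and C5-C6 drops to a single bond. In the ring, the two nitrogens are joined by a double bond. The ring carbons C1, C5 and C6 each hold one hydrogen and are drawn with a defined configuration. Each reaction energy is taken between the separate, relaxed molecules of the two sides; both levels are run on one set of geometries, from B3LYP-D3(BJ)/def2-SVP; the comparison is of electronic energies in the gas phase. This step's reaction energy is -11.2 kcal/mol at B3LYP/def2-SVP and -21.3 kcal/mol at B3LYP-D3(BJ)/def2-SVP; that is a shift of -10.1 kcal/mol. Within the class, over 719 counted steps, the shift has its median at -7.8 kcal/mol; -9.7 kcal/mol to -6.3 kcal/mol holds eight of ten; this step, one of those counted, lies under that span. For a further step in this class, its reaction energy at B3LYP/def2-SVP less 7.8 kcal/mol stands for the one at B3LYP-D3(BJ)/def2-SVP; the margin is 1.9 kcal/mol, that span's farthest reach from its median; the margin tells how well the one level can stand in for the other in this class, not how accurate either is. This step by the rule: -11.2 kcal/mol less 7.8 kcal/mol comes to -19.0 kcal/mol; the calculation at B3LYP-D3(BJ)/def2-SVP has -21.3 kcal/mol; the difference, 2.3 kcal/mol, is outside the margin.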